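Begin at the reactant end of the path, before any bond has started to change. You have two separate molecules on the page, and the whole change is `[N-:8]=[N+:5]=[O:1].O=C(Oc1ccccc1)[CH:6]=[CH2:7]>>O=C(Oc1ccccc1)[C@H:6]1[N:8]=[N:5][O:1][CH2:7]1`. The step drawn here, read from left to right, is a 1,3-dipolar cycloaddition of nitrous oxide to an alkene.

Now take the structures one at a time. What is the first molecule? It is nitrous oxide, `[N-:8]=[N+:5]=[O:1]`, a chain of three atoms with N5 in the middle. N8 stands at one end and carries the formal minus charge, N5 carries the formal plus charge, and O1 stands at the other end. None of these three atoms bears a hydrogen or any further group.

And the second molecule? It is phenyl acrylate, `O=C(Oc1ccccc1)[CH:6]=[CH2:7]`. Its reacting part is the double bond C7-C6. Look at what sits on each carbon. C7 is the methylene end, with two hydrogens and nothing else. C6 bears one hydrogen and the ester group: the carbonyl carbon is bonded directly to C6, and the single-bonded oxygen of that ester carries the phenyl ring. The ester group is the one substituent on the alkene, and it stands on C6.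

Which bonds must change to reach the product? Two bonds form. O1-C7 is a new bond, joining the oxygen end of nitrous oxide to the methylene end. N8-C6 is a new bond, joining the nitrogen end to the carbon that bears the ester group. C7-C6 drops to a single bond. O1-N5 drops to a single bond. N8-N5 is drawn as a double bond on both sides of the arrow.

What do you get? The product is `O=C(Oc1ccccc1)[C@H:6]1[N:8]=[N:5][O:1][CH2:7]1`. Follow its ring: C6 to N8, N8 to N5, N5 to O1, O1 to C7, C7 back to C6, a ring of five atoms. The ester group still stands on C6, whose four neighbours are now a hydrogen, the carbonyl carbon, N8 and C7. C7 is a ring methylene between O1 and C6.

And between the two ends? At the saddle point the reacting atoms form a ring of five atoms, and the ester carbonyl group is s-cis to the reacting double bond C7-C6.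

A bond's progress is the share made of its change in Wiberg bond order from end to end of the path; the energies, electronic, in the gas phase, at B3LYP-D3(BJ)/def2-SVP, count from the complex of the two partners. 27.5 kcal/mol is the barrier, +1.4 kcal/mol the reaction energy. The saddle point has O1-C7 at 1.96 Å (bond order 0.41) and N8-C6 at 2.06 Å (bond order 0.41). At the saddle point the two forming bonds have come 44% of their way on the mean; its class, 71 steps computed alike, has a median of 42%, with eight of ten from 39% to 46%: this step lies inside that span. These steps split at their median reaction energy, +0.9 kcal/mol: the half with the lower reaction energies has its saddle points at a median of 40%, the other half at 44%: in this class the bonds have come less far at the saddle points of the steps with the lower reaction energies; this step is of the half with the higher reaction energies. Its class beside two others computed alike, in the order of their median reaction energies; each gives that median and the median of how far the bonds have come at the saddle points: 274 steps of the kind a retro-Diels-Alder loss of dinitrogen from a 3,6-dihydropyridazine to a diene: -31.5 kcal/mol, 38%; 434 steps of the kind a 1,3-dipolar cycloaddition of an azide to an alkene: -21.0 kcal/mol, 35%; this step's own class, 71 steps: +0.9 kcal/mol, 42%. On a next step of this step's class allow for 4 points to either side of the class's median: eight of ten or more of its steps lie within that; less far the lower that next step's reaction energy. For steps of this kind ωB97M-V/def2-TZVP puts the reaction energy about 6 kcal/mol lower than B3LYP-D3(BJ)/def2-SVP does, which would make it about -5 kcal/mol for this step. Whether the step is uphill or downhill therefore depends on the level. At ωB97M-V/def2-TZVP the median reaction energy for this step's class would be about -5 kcal/mol in place of +0.9 kcal/mol, so over half of the steps counted for it are downhill, not uphill.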